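The fluoro member: `CO[C:1]1=[CH:9][CH:8]=[CH:2]C1.FC[CH:7]=[O:6]>>CO[C@:1]12C[C@H:2]([CH:8]=[CH:9]1)[O:6][C@H:7]2CF`. The difluoromethyl member: `CO[C:1]1=[CH:9][CH:8]=[CH:2]C1.FC(F)C[CH:7]=[O:6]>>CO[C@@:1]12C[C@@H:2]([CH:8]=[CH:9]1)[O:6][C@@H:7]2CC(F)F`. One class holds both reactions shown: taken from left to right as drawn, either one is a hetero-Diels-Alder reaction of a diene with a heterodienophile.

A single group separates the two reactions: the fluorine atom of the fluoro member is replaced in the difluoromethyl member by a difluoromethyl group. On the left-hand side of both stands methoxycyclopentadiene, a five-membered ring with the methoxy group on C1, double bonds at C1-C9 and C8-C2, and a methylene carbon closing the ring between C2 and C1. Beside it stands an aldehyde with its double bond at C7-O6: C7 carries a methylene carbon, and that carbon carries the fluorine atom in the fluoro member and the difluoromethyl group in the difluoromethyl member. The right-hand side of each reaction is one bridged bicyclic ether with C1 and C2 as bridgeheads, linked by the ring methylene carbon, by C9 and C8, and by C7 and O6. Two bonds form: C1-C7 and C2-O6. C1-C9, C8-C2 and C7-O6 each drops to a single bond, and C9-C8 rises to a double bond. The changed group sits not on an atom whose bonds change but on a neighbour of one: on both sides of each reaction, the methylene carbon stands between it and C7.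

Reaction energies are ranked with their signs, the more negative being the lower, and not ranked at 1.0 kcal/mol or less apart; for both members the reaction energy is taken between the separate, relaxed molecules of the two sides, right-hand side less left-hand side; the four reaction energies are electronic energies, computed for the gas phase; reactants and products keep the structures optimised at B3LYP-D3(BJ)/def2-SVP, at whichever level their energy is computed. At B3LYP/def2-SVP the reaction energy of the fluoro member is -2.0 kcal/mol and that of the difluoromethyl member -0.3 kcal/mol, so that the fluoro member lies 1.7 kcal/mol lower. At B3LYP-D3(BJ)/def2-SVP, -9.3 kcal/mol is computed as the reaction energy of the fluoro member, -7.9 kcal/mol as that of the difluoromethyl member; the two differ by 1.4 kcal/mol, with the fluoro member the lower. The difluoromethyl member's reaction energy less the fluoro member's equals the energy of an exchange on paper, in which the difluoromethyl member's reaction runs forwards and the fluoro member's backwards. The shifts from B3LYP/def2-SVP to B3LYP-D3(BJ)/def2-SVP are -7.3 kcal/mol (the fluoro member) and -7.6 kcal/mol (the difluoromethyl member); that takes the difference from +1.7 kcal/mol to +1.4 kcal/mol: a change of 0.3 kcal/mol. The count for this class covers 1,499 pairs built from 1,358 reactions: signs aside, the median is 6.8 kcal/mol for a reaction energy's shift and 0.4 kcal/mol for a difference's change, and 1.3 kcal/mol bounds the change in eight pairs out of ten; a lower member is named at B3LYP/def2-SVP in 1,148 pairs; at B3LYP-D3(BJ)/def2-SVP that member stays lower in 1,013, gives way in 6, and the call is too close in 129; this pair was itself counted for the class. For one more pair from the class, carry the difference at B3LYP/def2-SVP over unchanged; eight times out of ten the difference at B3LYP-D3(BJ)/def2-SVP lies within 1.3 kcal/mol of that; in 1,013 of the 1,148 ranked pairs the lower member stays the same; single reaction energies are shifted at least twice as much, 6.8 kcal/mol against 0.4 kcal/mol in the median; the accuracy of either level is not what these counts test. In this pair the difference changes by 0.3 kcal/mol, within the rule's 1.3 kcal/mol; and the fluoro member keeps the lower reaction energy from B3LYP/def2-SVP to B3LYP-D3(BJ)/def2-SVP.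

How often such an estimate holds was counted on some computed cases of the class; for further cases it may hold less often.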